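Three bonds have to be made or broken in `C[C:2]1=[CH:7][CH2:3][C:5](c2cccc(F)c2)=[CH:11][CH2:1]1>>C[c:2]1[cH:7][cH:3][c:5](-c2cccc(F)c2)[cH:11][cH:1]1.[H][H]`: H3-H1 forms, while H3-C3 and C1-H1 break. The reactant `C[C:2]1=[CH:7][CH2:3][C:5](c2cccc(F)c2)=[CH:11][CH2:1]1` is a six-membered carbon ring with two double bonds, C7-C2 and C11-C5. C3 and C1 are its two methylene carbons, and they stand opposite each other, three ring bonds apart whichever way round one counts. Each gives up one hydrogen, H3 from C3 and H1 from C1, and each keeps its other hydrogen, which stays on the ring in `Cc1ccc(-c2cccc(F)c2)cc1`. The two departing hydrogens leave as one molecule, `[H][H]`, and the equation holds no other reagent to take them up.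

The methyl group stands on C2 and the fluorophenyl group on C5, with the fluorine meta to the bond that joins that group to the ring. C2 and C5 also stand opposite each other, and C7 and C11 carry one hydrogen each.

The carbon skeleton stays intact, since no carbon-carbon bond forms or breaks. What changes around the ring is the bonding between its six atoms: C3-C7, C3-C5, C2-C1 and C1-C11, single as drawn in the reactant, gain double-bond character, and C7-C2 and C11-C5, double as drawn, give up double-bond character. All six become bonds of a benzene ring, so the product is two benzene rings joined through the bond at C5.

How high does the calculation place the saddle point of this step?

Each number in a solvent rests on single points at the gas-phase geometries, in electronic energy at B3LYP-D3(BJ)/def2-SVP, and is set against the gas phase; the barrier is counted from the minimum at the reactant end of the path; up to 0.5 kcal/mol counts as about the same. The calculation finds a barrier of 46.4 kcal/mol in the gas phase.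

For acetonitrile, the conductor-like model lowers the barrier by 0.2 kcal/mol; SMD leaves it unchanged to the tenth of a kcal/mol: both count as about the same as in the gas phase.

For toluene, the conductor-like model lowers the barrier by 0.1 kcal/mol; SMD raises it by 0.2 kcal/mol: both count as about the same as in the gas phase.

Between the two solvents in the conductor-like model the barrier differs by 0.1 kcal/mol, which counts as about the same.

By charge is meant the IAO charge.

The named atoms are, as drawn, the six ring carbons C1, C2, C3, C5, C7 and C11 and the hydrogens H3 and H1, and the bonds that change at them are H3-H1, H3-C3, C1-H1 and the ring bonds C3-C7, C3-C5, C2-C1, C1-C11, C7-C2 and C11-C5.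

The named atoms bear 0.35 e less charge, whatever its sign, at the transition state than at the reactant end of the path. In every 100 steps computed alike whose named atoms bear over 0.10 e less charge, signs aside, at the transition state, acetonitrile in the conductor-like model lowers the barrier in 31, raises it in 34 and leaves it about the same in 35: this step belongs to the 35 with about the same barrier; in SMD acetonitrile leaves this step's barrier about the same.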